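`c12C[CH2:2][N:4]([CH2:5]c2cccc1)[C:1](=[O:3])[O:6][C@H]1[C@H](C(C)C)CC[C@H](C1)C`

Rings first: a cyclohexane ring with a methyl and an isopropyl group is tied through O6 to the carbonyl carbon C1, and C1 is bonded to N4, which sits in a saturated ring fused to a benzene ring. Here is the whole molecule: `c12C[CH2:2][N:4]([CH2:5]c2cccc1)[C:1](=[O:3])[O:6][C@H]1[C@H](C(C)C)CC[C@H](C1)C`. The motion is a turn around the carbon-nitrogen bond in a carbamate. C1 carries O3 and O6, while N4 carries the methylene C2 and the benzylic methylene C5. The side of O3 is held by C2 in the first minimum and by C5 in the second minimum. Both energies and geometries were computed with a neural network potential named OrbMol v2.

The forecaster began with the nitrogen feeding electron density into the carbonyl, which gave C1-N4 partial double character that turning had to break. O6 also donated into C1 and competed with the nitrogen, so the carbamate looked easier to turn than an amide, and a moderate barrier seemed sensible. With no surroundings to stabilise the polar planar form in the gas phase, that barrier might have come down a touch. Both ring methylenes were tied back, so crowding in the planar minima seemed unimportant at the saddle. There the forecaster pictured the nitrogen pyramidalising and C1-N4 stretching toward a single bond as the overlap was lost. The two minima differed only in which methylene sat beside O3, and since C2 and C5 were alike in size and the chiral ring lay far off, the energies looked almost equal. Slightly acidic benzylic hydrogens might have helped C5 beside O3, dispersion with the menthyl group might have offset that, and the forecaster settled on almost no difference, leaning a little toward the end.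

Now the calculation, starting with the axis. At the saddle point C1-N4 reads 1.42 Å; it is 1.37 Å in the first minimum and 1.36 Å in the second minimum. The guess for the axis at the saddle point, 1.43 Å, turned out 0.01 Å too long. Next, the atoms around it. The sum of the three bond angles at N4 is 347° in the first minimum, about 335° in the transition state and 355° in the second minimum. The dihedral angle O3-C1-N4-C2 runs from about -20° in the first minimum to 63° at the saddle and to about 165° in the second minimum. The torsion O3-C1-N4-C5 is about -155° in the first minimum, -64° at the saddle point and about 15° in the second minimum. At the saddle point C2 and C5 straddle the carbonyl plane and lean toward O3. At the transition state C1-O6 reads 1.33 Å; it is 1.34 Å in the first minimum and 1.35 Å in the second minimum. C1-O3 keeps the value 1.21 Å from start to end. Then the energies. The measure is gas-phase electronic energy, from the first minimum, except where stated. This step has a barrier of 17.3 kcal/mol in electronic energy. One starting conformer stands behind the barrier. The forecast of 15.0 kcal/mol for the barrier in electronic energy was 2.3 kcal/mol too low. The potential was fitted to ωB97M-V with def2-TZVPD. On the free energy scale the step costs a free energy barrier of 16.9 kcal/mol at 298 K (Grimme's treatment of low modes). The profile also holds 15.7 kcal/mol in electronic energy for the reverse step. The step ends 1.6 kcal/mol above its start in electronic energy. The guess for the end minus the start in electronic energy, -0.1 kcal/mol, came out 1.7 kcal/mol too low. The free energy of the step at 298 K comes to 1.0 kcal/mol. Only one of the two paths over the top was computed.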